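`[CH2:4]=[N+:1]=[N-:2].CC(C)C[C:6]1=[CH:9]CCC1`

The ring of atoms in which the bonds change takes in C4, N1 and N2 of the one molecule and C6 and C9 of the other: `[CH2:4]=[N+:1]=[N-:2].CC(C)C[C:6]1=[CH:9]CCC1>>CC(C)C[C@:6]12CCC[C@H:9]1[CH2:4][N:1]=[N:2]2`. At the saddle point these reacting atoms form a ring of five. What happens along the edges of that ring? C4 is the methylene end of the first molecule, and N2 is its terminal nitrogen. C6 carries the isobutyl group, and C9 carries one hydrogen. The new bond C4-C9 forms at one side, and the new bond N2-C6 forms at the other. C4-N1 drops to a single bond. C9-C6 drops to a single bond. As drawn, from left to right, this step is a 1,3-dipolar cycloaddition of a diazo compound to an alkene.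

What does it cost to reach that saddle point, and how much does the number differ from level to level? The saddle point and the minima on both sides were optimised at B3LYP-D3(BJ)/def2-SVP, and every other level here is a single point on those geometries. The level is B3LYP-D3(BJ)/def2-SVP in the gas phase, the energies are given in electronic energy and a barrier is counted from the separated molecules, unless something else is named. The step faces a barrier that comes to 13.5 kcal/mol in electronic energy above the separated molecules at B3LYP-D3(BJ)/def2-SVP in the gas phase.

What do the single points give for this same saddle point? The first of them yields a barrier that comes to 13.1 kcal/mol in electronic energy above the separated molecules at PBE0-D3(BJ)/def2-SVP//B3LYP-D3(BJ)/def2-SVP in the gas phase. Keeping that name and changing the basis set gives a barrier that comes to 15.3 kcal/mol in electronic energy above the separated molecules at PBE0-D3(BJ)/def2-TZVP//B3LYP-D3(BJ)/def2-SVP in the gas phase. Under another name, the calculation has a barrier that comes to 16.2 kcal/mol in electronic energy above the separated molecules at M06-2X/6-311+G(d,p)//B3LYP-D3(BJ)/def2-SVP in the gas phase. The next level brings a barrier that comes to 17.1 kcal/mol in electronic energy above the separated molecules at ωB97X-D/6-311+G(d,p)//B3LYP-D3(BJ)/def2-SVP in the gas phase. The last one brings a barrier that comes to 17.4 kcal/mol in electronic energy above the separated molecules at ωB97M-V/def2-TZVP//B3LYP-D3(BJ)/def2-SVP in the gas phase.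

What of the far end of the path, the product `CC(C)C[C@]12CCC[C@H]1CN=N2` set against the two starting molecules? The step comes out with a reaction energy of -34.7 kcal/mol in electronic energy between the separate, relaxed molecules of the two sides at B3LYP-D3(BJ)/def2-SVP in the gas phase. The single points, in the same sequence, open with a reaction energy of -42.5 kcal/mol in electronic energy between the separate, relaxed molecules of the two sides at PBE0-D3(BJ)/def2-SVP//B3LYP-D3(BJ)/def2-SVP in the gas phase and a reaction energy of -39.1 kcal/mol in electronic energy between the separate, relaxed molecules of the two sides at PBE0-D3(BJ)/def2-TZVP//B3LYP-D3(BJ)/def2-SVP in the gas phase. They continue with a reaction energy of -39.2 kcal/mol in electronic energy between the separate, relaxed molecules of the two sides at M06-2X/6-311+G(d,p)//B3LYP-D3(BJ)/def2-SVP in the gas phase. The next entry is a reaction energy of -40.1 kcal/mol in electronic energy between the separate, relaxed molecules of the two sides at ωB97X-D/6-311+G(d,p)//B3LYP-D3(BJ)/def2-SVP in the gas phase. The last is a reaction energy of -39.6 kcal/mol in electronic energy between the separate, relaxed molecules of the two sides at ωB97M-V/def2-TZVP//B3LYP-D3(BJ)/def2-SVP in the gas phase.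

That leaves the barrier once more: how far does each single point stand from the value at the level of the geometry? Taking the levels in the same sequence, in electronic energy in the gas phase, the change from B3LYP-D3(BJ)/def2-SVP to PBE0-D3(BJ)/def2-SVP//B3LYP-D3(BJ)/def2-SVP moves the barrier, counted from the separated molecules, by 0.4 kcal/mol: the two values count as about the same. With the other basis set, in electronic energy in the gas phase, the change from B3LYP-D3(BJ)/def2-SVP to PBE0-D3(BJ)/def2-TZVP//B3LYP-D3(BJ)/def2-SVP raises the barrier, counted from the separated molecules, by 1.8 kcal/mol. For the third level, in electronic energy in the gas phase, the change from B3LYP-D3(BJ)/def2-SVP to M06-2X/6-311+G(d,p)//B3LYP-D3(BJ)/def2-SVP raises the barrier, counted from the separated molecules, by 2.7 kcal/mol. For the fourth, in electronic energy in the gas phase, the change from B3LYP-D3(BJ)/def2-SVP to ωB97X-D/6-311+G(d,p)//B3LYP-D3(BJ)/def2-SVP raises the barrier, counted from the separated molecules, by 3.6 kcal/mol. For the fifth, in electronic energy in the gas phase, the change from B3LYP-D3(BJ)/def2-SVP to ωB97M-V/def2-TZVP//B3LYP-D3(BJ)/def2-SVP raises the barrier, counted from the separated molecules, by 3.9 kcal/mol.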